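Reading `O=[C:9]=[CH2:1].N#C[C:3]#[CH:4]>>N#C[C:3]1=[CH:4][CH2:1][C:9]1=O`, the bonds to be made are C1-C4 and C9-C3, and the bonds to be reduced in order are C1-C9 and C3-C4. The step drawn here, read from left to right, is a [2+2] cycloaddition of a ketene with an alkyne to a cyclobutenone. The ketene is a chain of three heavy atoms: C1, a methylene end that carries two hydrogens and nothing else, is double-bonded to C9, and C9 is double-bonded to oxygen and carries no hydrogen. The alkyne is a chain of four heavy atoms: C4, at the open end, carries one hydrogen and is joined by a triple bond to C3, and C3 carries the cyano group. The alkyne therefore has two different ends and the ketene two different carbons, and the drawing pairs them one way: the methylene carbon C1 goes to the hydrogen-bearing C4, and the oxygen-bearing C9 goes to the cyano-bearing C3. C1-C9 drops to a single bond. C3-C4 drops to a double bond. Neither pair of atoms comes apart, so no bond breaks in this step. What is new in the product is a four-membered ring of C1, C4, C3 and C9, with a ring ketone at C9, a ring methylene at C1, and the ring's one carbon-carbon double bond carrying the hydrogen at C4 and the cyano group at C3. No hydrogen moves, and the carbon-oxygen double bond and the cyano group come through as drawn in the reactants. Geometries from B3LYP-D3(BJ)/def2-SVP; on them electronic energies in the gas phase, barriers from the separated molecules. This step's barrier is 35.5 kcal/mol at M06-2X/def2-TZVP and 34.8 kcal/mol at ωB97M-V/def2-TZVP: it moves by -0.7 kcal/mol. The class's own record, 33 steps computed alike: a median move of -0.8 kcal/mol, eight of ten from -1.4 kcal/mol to +0.3 kcal/mol: this step lies inside that span. For a next step of this class computed alike: add the class's median to the barrier at M06-2X/def2-TZVP and allow for 1.1 kcal/mol: in eight of ten or more of these steps the sum lay that near the barrier at ωB97M-V/def2-TZVP. This step's own sum, 34.7 kcal/mol, misses its barrier at ωB97M-V/def2-TZVP by 0.1 kcal/mol: within the allowance; with nothing added the two barriers lie 0.7 kcal/mol apart; this step is itself among the 33 steps counted.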